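`C[C:10]1=[C:7](C(F)(F)F)[C@H:2]2[O:1][C:6](=O)[C@:8]1(F)[CH:3]=[CH:5]2>>O=[C:6]=[O:1].C[c:10]1[c:8](F)[cH:3][cH:5][cH:2][c:7]1C(F)(F)F`

`C[C:10]1=[C:7](c2ccccc2)[C@@H:2]2[O:1][C:6](=O)[C@@:8]1(F)[CH:3]=[CH:5]2>>O=[C:6]=[O:1].C[c:10]1[c:8](F)[cH:3][cH:5][cH:2][c:7]1-c1ccccc1`

One class holds both reactions shown: taken from left to right as drawn, either one is a retro-Diels-Alder loss of carbon dioxide from the bicyclic adduct of a 2-pyrone and an alkyne.

One group is changed between the two structures: the trifluoromethyl member has a trifluoromethyl group on C7, and the phenyl member has a phenyl group on that atom. Each left-hand side is a single bicyclic molecule. Its two bridgeheads are C2, which holds a hydrogen, and C8, which holds the fluorine. Three bridges of two atoms join them: C7 and C10, double-bonded, with a methyl group on C10; C3 and C5, also double-bonded; and O1 and C6, the ring ester, with a carbonyl oxygen on C6. Each right-hand side is two molecules: carbon dioxide, made of C6, O1 and the carbonyl oxygen, and a benzene ring made of C2, C3, C5, C7, C8 and C10.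

In both members two bonds break, C8-C6 and C2-O1. O1-C6 rises to a double bond in carbon dioxide. C8-C3, C8-C10, C5-C2 and C2-C7, single on the left, gain double-bond character as bonds of the benzene ring, where the double bonds C3-C5 and C10-C7 of the left-hand side are ring bonds as well.

The changed group stands on C7 on both sides. C7 is bonded directly to C2, the carbon of the C2-O1 bond, and C10 stands between C7 and C8, the carbon of the C8-C6 bond. In the benzene ring C7 lies between C2 and the methyl-bearing C10, and the fluorine on C8 stands on the far side of C10.

The reaction energies compared are electronic ones, for the gas phase; structures are not part of the comparison: reactants and products are those optimised at B3LYP-D3(BJ)/def2-SVP for both levels; one definition serves both members: right-hand side less left-hand side, taken between the separate, relaxed molecules of the two sides; a difference of 1.0 kcal/mol or less is too close to call; above that, the lower reaction energy is the more negative or less positive one.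

Taken at B3LYP-D3(BJ)/def2-SVP, the reaction energy is -49.7 kcal/mol in the trifluoromethyl member's case and -46.9 kcal/mol in the phenyl member's: the trifluoromethyl member is lower in reaction energy by 2.8 kcal/mol.

For the reaction energy at ωB97M-V/def2-TZVP the calculation returns -45.8 kcal/mol for the trifluoromethyl member and -43.7 kcal/mol for the phenyl member; the trifluoromethyl member's reaction energy is the lower of the two, by 2.1 kcal/mol.

Subtracting the trifluoromethyl member's reaction energy from the phenyl member's gives the energy of a formal exchange: the phenyl member's reaction forwards, the trifluoromethyl member's backwards.

The step from B3LYP-D3(BJ)/def2-SVP to ωB97M-V/def2-TZVP changes the reaction energy of the trifluoromethyl member by +3.9 kcal/mol and that of the phenyl member by +3.2 kcal/mol; with its sign, the difference is +2.8 kcal/mol before and +2.1 kcal/mol after the change, 0.7 kcal/mol apart.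

In this class, where 326 pairs of 245 reactions are counted, by size, reaction energies shift by 3.7 kcal/mol in the median and differences change by 0.3 kcal/mol; eight in ten differences change by no more than 0.6 kcal/mol; a lower member can be named at B3LYP-D3(BJ)/def2-SVP in 247 pairs: at ωB97M-V/def2-TZVP the same member is lower in 227, the other in none, and the call is too close in 20; that count includes this pair.

In the case of one more pair from this class, the difference at ωB97M-V/def2-TZVP can be put equal to the one at B3LYP-D3(BJ)/def2-SVP, a rule that is off by 0.6 kcal/mol or less eight times out of ten; the lower member stays the lower in 227 of 247 pairs that can be ranked; for a single reaction energy the median shift is 3.7 kcal/mol, two times the difference's 0.3 kcal/mol or more; the counts compare one setting with the other and give no verdict on either level.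

In this pair the difference changes by 0.7 kcal/mol, outside the rule's 0.6 kcal/mol; at B3LYP-D3(BJ)/def2-SVP as at ωB97M-V/def2-TZVP, the lower reaction energy belongs to the trifluoromethyl member.

How often such an estimate holds was counted on some computed cases of the class; for further cases it may hold less often.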